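In the reactant `O=[S:5]1(=O)[CH2:8][CH:6]=[CH:1][C@H:3]1F`, the sulfur S5 carries two oxo oxygens and stands in a five-membered ring between two carbons. One of them, C8, is a methylene carbon with two hydrogens. The other, C3, bears one fluorine and one hydrogen and is drawn as a stereocentre; it is the one ring carbon with a substituent other than hydrogen. The remaining ring atoms, C6 and C1, each carry one hydrogen and are joined by the ring's only double bond between carbons, with C6 bonded to C8 and C1 bonded to C3. The two carbons on sulfur therefore differ as drawn: fluorine stands directly on C3, while C8 has none, and C6 and C1 have no bond to S5.

The reaction as drawn is `O=[S:5]1(=O)[CH2:8][CH:6]=[CH:1][C@H:3]1F>>O=[S:5]=O.F/[CH:3]=[CH:1]/[CH:6]=[CH2:8]`. Sulfur leaves the ring with both its oxygens as `O=[S:5]=O`, and the four carbons stay joined as the open chain `F/[CH:3]=[CH:1]/[CH:6]=[CH2:8]`. Fluorine remains on C3, now a chain end, and C8 is the methylene end at the other terminus. Reading the bonds across the arrow, C8-S5 breaks and C3-S5 breaks, so both bonds from the ring carbons to sulfur are gone in the product. C8-C6 rises to a double bond, C1-C3 rises to a double bond, and C6-C1 drops to a single bond. No new bond joins atoms that were unbonded in the reactant: the chain keeps the carbon skeleton of the ring, and only the bond orders within it change. The double bonds of the chain thus stand at its two ends, and the drawn product has fluorine and C6 trans across C1-C3. C3, a stereocentre in the reactant, is a doubly bonded carbon in the product. All five changes belong to one step, which ends in two separate molecules. How high is the barrier to this loss of sulfur dioxide?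

Energies are electronic, at B3LYP-D3(BJ)/def2-SVP; the barrier is counted from the minimum at the reactant end of the path; each number in a solvent rests on single points at the gas-phase geometries and is set against the gas phase; 0.5 kcal/mol or less counts as about the same. The calculation assigns this step a barrier of 14.8 kcal/mol in the gas phase. In the conductor-like model acetonitrile raises the barrier by 1.2 kcal/mol and toluene raises it by 0.7 kcal/mol. In SMD acetonitrile raises the barrier by 1.3 kcal/mol and toluene raises it by 0.7 kcal/mol. Which of the two continuum models is used, the conductor-like one or SMD, moves the barrier by no more than 0.5 kcal/mol for either solvent. Charges are IAO charges. The labelled atoms are S5 and the carbons C8, C6, C1 and C3 as drawn; at them C8-S5 and C3-S5 break, C8-C6 and C1-C3 rise to double bonds, and C6-C1 drops to a single bond. The labelled atoms bear 0.30 e less charge, whatever its sign, at the transition state than at the reactant end of the path. Of every 100 steps computed alike whose labelled atoms bear over 0.10 e less charge, signs aside, at the transition state, acetonitrile in the conductor-like model lowers the barrier in 31, leaves it about the same in 36 and raises it in 33: this step is one of the 33 with the higher barrier; in SMD acetonitrile raises this step's barrier. On the same geometries the more reliable ωB97M-V/def2-TZVP gives this step a gas-phase barrier of 29.2 kcal/mol.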